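Two bonds have to be made in `COC(=O)[C:5](C#N)=[N+:6]=[N-:8].C/[N:9]=[CH:3]/CC(F)F>>COC(=O)[C@@:5]1(C#N)[N:6]=[N:8][N:9](C)[C@@H:3]1CC(F)F`: C5-C3 and N8-N9. We look at the board and find no bond that has to go entirely; C5-N6 drops to a single bond, and C3-N9 drops to a single bond. Carbon C5 carries the ester group and the cyano group, C3 carries the difluoroethyl chain, and N9 carries a methyl group. The new ring has five atoms: C5, N6, N8, N9 and C3.

The step drawn here, read from left to right, is a 1,3-dipolar cycloaddition of a diazo compound to an imine.

Now we want a height for this step. What do we mean by the barrier, though? From which starting point do we count it, how far does it move when we change the method, and what does a solvent do to it? Let us fix a convention and go through these one at a time. What follows is electronic energy at ωB97M-V/def2-TZVP on geometries from B3LYP-D3(BJ)/def2-SVP in the gas phase wherever nothing else is named, with each barrier counted from the separated molecules. On that footing the step has a 24.9 kcal/mol barrier in electronic energy above the separated molecules at ωB97M-V/def2-TZVP//B3LYP-D3(BJ)/def2-SVP in the gas phase.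

The two molecules can also meet in a complex, and that minimum is a starting point of its own. The saddle point then carries a 31.6 kcal/mol barrier in electronic energy above the complex of the two partners at ωB97M-V/def2-TZVP//B3LYP-D3(BJ)/def2-SVP in the gas phase. How far apart do the two starting points lie at the level of the geometries themselves? Counted from the complex of the two partners the barrier in electronic energy at B3LYP-D3(BJ)/def2-SVP in the gas phase is 9.3 kcal/mol higher than counted from the separated molecules. One caution: in a basis of this size each partner borrows the other's basis functions once the two are close, which lowers the complex and the transition state by a few kcal/mol against the separated molecules (basis-set superposition).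

Next we keep the geometries and change only the method. On the geometries optimised at B3LYP-D3(BJ)/def2-SVP, the saddle point's and those of the minima on both sides, the barrier in electronic energy above the separated molecules in the gas phase comes to 20.5 kcal/mol at B3LYP-D3(BJ)/def2-SVP, 28.6 kcal/mol at B3LYP/6-31G(d), 19.7 kcal/mol at PBE0-D3(BJ)/def2-SVP, 25.2 kcal/mol at ωB97X-D/6-311+G(d,p) and 24.9 kcal/mol at ωB97M-V/def2-TZVP. Three of these entries we can now set beside the level of the geometries, one at a time. We begin with the second entry on the board. Set against B3LYP-D3(BJ)/def2-SVP, B3LYP/6-31G(d)//B3LYP-D3(BJ)/def2-SVP raises the barrier, counted from the separated molecules, by 8.1 kcal/mol, both in electronic energy in the gas phase. The third entry comes next. Set against B3LYP-D3(BJ)/def2-SVP, PBE0-D3(BJ)/def2-SVP//B3LYP-D3(BJ)/def2-SVP moves the barrier, counted from the separated molecules, by 0.8 kcal/mol, which counts as about the same, both in electronic energy in the gas phase. Then we take the fourth. Set against B3LYP-D3(BJ)/def2-SVP, ωB97X-D/6-311+G(d,p)//B3LYP-D3(BJ)/def2-SVP raises the barrier, counted from the separated molecules, by 4.7 kcal/mol, both in electronic energy in the gas phase.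

Last, we surround the molecules with a continuum, and we try two models for each of two solvents. Going from the gas phase to a conductor-like polarizable continuum model of toluene at B3LYP-D3(BJ)/def2-SVP, in electronic energy, raises the barrier, counted from the separated molecules, by 1.3 kcal/mol, and going from the gas phase to the SMD (solvation model based on density) continuum model of toluene at B3LYP-D3(BJ)/def2-SVP, in electronic energy, raises the barrier, counted from the separated molecules, by 1.1 kcal/mol. The second solvent goes through the same two models. Going from the gas phase to a conductor-like polarizable continuum model of acetonitrile at B3LYP-D3(BJ)/def2-SVP, in electronic energy, raises the barrier, counted from the separated molecules, by 2.3 kcal/mol, and going from the gas phase to the SMD (solvation model based on density) continuum model of acetonitrile at B3LYP-D3(BJ)/def2-SVP, in electronic energy, raises the barrier, counted from the separated molecules, by 1.3 kcal/mol.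

Where does the step lead, once the ring is closed? The step has a reaction energy of -10.7 kcal/mol in electronic energy between the minima at the two ends of the path at ωB97M-V/def2-TZVP//B3LYP-D3(BJ)/def2-SVP in the gas phase. The step shows a reaction energy of -6.7 kcal/mol in electronic energy between the minima at the two ends of the path at B3LYP-D3(BJ)/def2-SVP in the gas phase.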